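On seeing `[CH2:13]=[CH:11][C:9]([O:2][c:5]1[cH:12][c:10](-c2ccc(cc2)Cl)[c:8]([n:1][n:3]1)-c1ccccc1)(C)C>>c1cccc([C:8]2[N:1]=[N:3][C:5]([C@@H:12]([C:10]=2c2ccc(Cl)cc2)[CH2:13][CH:11]=[C:9](C)C)=[O:2])c1`, the forecaster reasoned that the two methyl groups on C9 should stabilize positive charge developing in the allyl part. It also argued that the electron-poor ring should make the oxygen a good leaving group. The departing fragment would resemble a stabilized anion.

In the reactant, O2 joins C9 to the ring carbon C5, and C9 also carries a vinyl group made of C11 and C13. The ring runs through C5, C12, C10, C8, N1 and N3. C12 bears hydrogen, C10 a chlorophenyl group and C8 a phenyl group. Between the two drawings C13-C12 forms and C9-O2 breaks. O2-C5 and C11-C9 each rise to a double bond, and C13-C11 becomes single. Within the ring, C12-C10, C5-N3 and C8-N1 each drop to a single bond, while C10-C8 and N1-N3 each rise to a double bond. In the product, C12 carries hydrogen and the chain attached through C13. The drawing shows a Claisen rearrangement of an allyl aryl ether.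

The forecaster pictured a polar and markedly dissociative transition state. It expected the allyl part to carry cationic character there. The forecaster reasoned that the aryl group on C10 should add a small penalty, with only hydrogen on C12. It concluded that the reduction in the barrier should be moderate, since charge separation would gain less stabilization in the gas phase. Both partial bonds were expected to be long. The forecaster argued that the methyl groups and the good leaving group should stretch C9-O2 beyond its value in an unsubstituted allyl ether. It also reasoned that C13-C12 should remain long, because the step should be not strongly exothermic and the cleavage of C9-O2 should come first; the former reason is mistaken, since by Hammond's postulate a less exothermic step tends to have a later transition state and a shorter forming bond.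

Behind both geometries and energies stands a neural network potential, OrbMol v2. The measure is gas-phase electronic energy, from the reactant-side minimum. For this step the computation gives a barrier of 39.9 kcal/mol; the blind guess of 28.0 kcal/mol for the barrier proved 11.9 kcal/mol too low. The step as drawn carries a reaction energy of 15.9 kcal/mol from the first minimum to the last. The path started from one starting conformer.

How far have the individual bonds changed at the transition state? Wiberg bond orders are those of GFN2-xTB. In the ring the saddle point shows C12-C10 with a bond order of 1.26 in the transition state, C5-N3 with a bond order of 1.16 and C8-N1 with a bond order of 1.27. The same ring also has C10-C8 with a bond order of 1.44 and N1-N3 with a bond order of 1.57. The carbonyl bond shows O2-C5 with a bond order of 1.50, and the allyl chain has C11-C9 with a bond order of 1.41 and C13-C11 with a bond order of 1.47.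

The bond that forms between C13 and C12 shows C13-C12 with a bond order of 0.33. Its finished form measures a C13-C12 distance of 1.56 Å at the end of the path. The computed structure has a C13-C12 separation of 2.16 Å in the transition structure; the guess of 2.40 Å for C13-C12 ended up 0.24 Å too long.

The bond that breaks, between C9 and O2, shows C9-O2 with a bond order of 0.21. The intact bond measures a C9-O2 distance of 1.46 Å at the reactant end. For comparison, the calculation yields a C9-O2 length of 2.21 Å at the saddle point; the guess of 2.35 Å for C9-O2 came out 0.14 Å too long. The potential approximates ωB97M-V in def2-TZVPD. A fit to DFT on steps of this kind lowered the energy of the saddle point by three tenths of a kcal/mol.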